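How high is the barrier when an acyl group turns on a ring nitrogen? The question can be put to `[N:1]1([CH2:7]Cn2nc(cc2[CH2:3]1)C(NO)=O)[C:4]([c:6]1[n:5](C)ccc1)=[O:2]`, compound P, and to `s1c2ccccc2c(c1)C[CH2:12][C:11]([N:13]1[C@@:8](C[CH2:10]1)(C(=O)N(Cc1ccc(cc1)Cl)C)C)=[O:9]`, compound Q. In each the step is a turn about the bond from carbon to nitrogen of a tertiary amide. The two drawings share one core at that bond: a carbonyl carbon joined to a ring nitrogen, whose other two neighbours are both ring carbons. A neural network potential named OrbMol v2 produced both energies and geometries. The surroundings of that core differ. In compound P, N1 belongs to a piperazine ring fused to a pyrazole, with methylene groups at C3 and C7, and the carbonyl carbon C4 is bonded through C6 to a pyrrole ring whose nitrogen N5 carries a methyl group. In compound Q, N13 belongs to an azetidine ring, where C10 is a methylene group and C8 is a quaternary carbon bearing a methyl group and a carboxamide, and the carbonyl carbon C11 is bonded to the methylene C12 of an open chain. Gas-phase electronic energy is meant, measured from the starting form. The first turn meets a 9.8 kcal/mol barrier for compound P. One starting conformer of each molecule was followed. C7 and C3 of compound P trade places: C7 is on the side of O2 at the outset, C3 at the finish. Both ring carbons are read against the carbonyl oxygen O2, the atom that stays with C4 during the turn. The torsion angle O2-C4-N1-C7 of compound P goes from about 0° at the outset to 62° at the top and to about 150° at the finish; the dihedral angle O2-C4-N1-C3 of compound P reads -59° at the top, against about -155° at the outset and about 5° at the finish. At the top both groups on N1 of compound P lean toward O2, one on each face of the carbonyl plane. The bond that turns gives the next reading. At the outset C4-N1 of compound P is 1.38 Å, at the top 1.45 Å, at the finish 1.38 Å. The total of the bond angles around N1 of compound P goes from 356° at the outset to about 330° at the top and to 351° at the finish. At the top C4-O2 of compound P comes to 1.21 Å; it is 1.22 Å at the outset and 1.22 Å at the finish. A turn about C6-C4 of compound P comes with the motion, the bond that carries the pyrrole ring. At the outset the tilt about C6-C4, counted from flat, of compound P is about 50°, at the top about 5°, at the finish about 45°. End minus start of compound P is 0.9 kcal/mol, too little to call one the lower. OrbMol v2 imitates ωB97M-V with def2-TZVPD. The turn in the azetidine amide reaches a saddle point 15.9 kcal/mol above the start for compound Q. C10 and C8 of compound Q trade places: C10 is on the side of O9 at the outset, C8 at the finish. Here the carbonyl oxygen O9 serves as the reference atom. The dihedral angle O9-C11-N13-C10 of compound Q is about 5° at the outset, 66° at the top and about -165° at the finish; the torsion O9-C11-N13-C8 of compound Q moves from about 180° through -48° at the top to about -25°. At the top C10 and C8 of compound Q straddle the carbonyl plane and lean toward O9. C11-N13 of compound Q goes from 1.35 Å at the outset to 1.43 Å at the top and to 1.36 Å at the finish. At the top the angle sum at N13 of compound Q comes to about 335°; it is 360° at the outset and 352° at the finish. C11-O9 of compound Q reads 1.21 Å at the top, against 1.22 Å at the outset and 1.22 Å at the finish; C11-C12 of compound Q reads 1.51 Å at the top, against 1.51 Å at the outset and 1.52 Å at the finish. Each molecule has a single computed saddle point here, and more may exist. The end of compound Q lies at 0.6 kcal/mol against the start, which counts as level. Compound Q has the higher barrier, 6.1 kcal/mol above that of compound P. Compound P carries a hydroxamic acid on its pyrazole; compound Q carries a benzothiophene on its chain and a chlorobenzyl group on the nitrogen of its carboxamide. These molecules differ in more than the groups next to the axis.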